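`CC/[CH:8]=[CH:2]/[CH:7]=[CH2:3].O=C[C:5](F)=[CH2:9]`

Two bonds have to be made here, C3-C5 and C8-C9, and you can read both off the drawing: `CC/[CH:8]=[CH:2]/[CH:7]=[CH2:3].O=C[C:5](F)=[CH2:9]>>CC[C@@H:8]1[CH:2]=[CH:7][CH2:3][C@:5](F)(C=O)[CH2:9]1`. What else changes in the drawn structures? C3-C7, C2-C8 and C5-C9 each drops to a single bond, and C7-C2 rises to a double bond. Follow the atoms round the product and you get a ring of six atoms: C3, C5, C9, C8, C2 and C7. C8 carries the ethyl group, and C5 carries the fluorine and the formyl group.

As drawn, from left to right, this step is a Diels-Alder reaction.

What did the calculation locate? It located a saddle point where the reacting atoms form a ring of six atoms, endo with the formyl group as the reference group, and s-cis. That saddle point and the minima on both sides were optimised at B3LYP-D3(BJ)/def2-SVP in gas phase. Every other level you meet today is a single point on those structures.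

So you have two open questions. How high is the barrier at each level? And how large is the shift from one level to the next? Before any energy, here is the convention: the level is B3LYP-D3(BJ)/def2-SVP in the gas phase, the energies are given in electronic energy and a barrier is counted from the separated molecules, unless something else is named.

Take the shifts now, and start with the dispersion term. What does it do to this barrier? At B3LYP-D3(BJ)/def2-SVP, in electronic energy, the D3(BJ) dispersion term lowers the barrier, counted from the separated molecules, by 9.3 kcal/mol. Now leave B3LYP behind: what happens at the next level? With B3LYP-D3(BJ)/def2-SVP as the reference, M06-2X/6-311+G(d,p)//B3LYP-D3(BJ)/def2-SVP gives a barrier, counted from the separated molecules, that is 4.0 kcal/mol higher, in electronic energy in the gas phase. And at the remaining one? With B3LYP-D3(BJ)/def2-SVP as the reference, ωB97X-D/def2-TZVP//B3LYP-D3(BJ)/def2-SVP gives a barrier, counted from the separated molecules, that is 7.6 kcal/mol higher, in electronic energy in the gas phase.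

You know the shifts, so what are the barriers themselves? Level after level on the same structures (the saddle point and the minima on both sides, from B3LYP-D3(BJ)/def2-SVP), the barrier in electronic energy above the separated molecules in the gas phase reads 10.0 kcal/mol at B3LYP-D3(BJ)/def2-SVP, 19.3 kcal/mol at B3LYP/def2-SVP, 14.0 kcal/mol at M06-2X/6-311+G(d,p) and 17.6 kcal/mol at ωB97X-D/def2-TZVP.

Now turn to the two ends of the path, in the same order of levels. How does the product compare with the separated molecules? You begin with a reaction energy of -44.9 kcal/mol at B3LYP-D3(BJ)/def2-SVP in the gas phase, in electronic energy, between the separate, relaxed molecules of the two sides. Next on your page comes a reaction energy of -36.9 kcal/mol at B3LYP/def2-SVP//B3LYP-D3(BJ)/def2-SVP in the gas phase, in electronic energy, between the separate, relaxed molecules of the two sides. Then you write down a reaction energy of -48.5 kcal/mol at M06-2X/6-311+G(d,p)//B3LYP-D3(BJ)/def2-SVP in the gas phase, in electronic energy, between the separate, relaxed molecules of the two sides. The final entry is a reaction energy of -46.3 kcal/mol at ωB97X-D/def2-TZVP//B3LYP-D3(BJ)/def2-SVP in the gas phase, in electronic energy, between the separate, relaxed molecules of the two sides.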